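`Br[C:4]([CH:8]=[CH2:1])=[CH2:9].COC[CH:7]=[S:5]`

A bromine atom sits on C4, one of the two inner carbons of `[CH2:1]=[CH:8][C:4](=[CH2:9])Br`, next to C9 and C8; the outer carbons C9 and C1 are methylene ends and carry no other group. In `COC[CH:7]=[S:5]` a methoxymethyl group sits on C7, which is double-bonded to S5. The step as drawn is `Br[C:4]([CH:8]=[CH2:1])=[CH2:9].COC[CH:7]=[S:5]>>COC[C@@H:7]1[CH2:9][C:4](Br)=[CH:8][CH2:1][S:5]1`. As drawn, from left to right, this step is a hetero-Diels-Alder reaction of a diene with a thiocarbonyl compound.

Two bonds form, C9-C7 and C1-S5, and the product has a ring of six atoms. C7-S5 drops to a single bond. C4-C8 rises to a double bond. C9-C4 and C8-C1 each drop to a single bond. The bromine stays on C4 and the methoxymethyl group stays on C7. The transition state is exo, with methoxymethyl as the reference group. What is open is the height of this one saddle point, and how that height depends on the kind of energy and on the starting point of the count.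

How high is the saddle point? The level is ωB97M-V/def2-TZVP//B3LYP-D3(BJ)/def2-SVP in the gas phase, the energies are given in electronic energy and a barrier is counted from the separated molecules, unless something else is named. On that count the step has a barrier of 8.7 kcal/mol above the separated molecules, in electronic energy at ωB97M-V/def2-TZVP//B3LYP-D3(BJ)/def2-SVP in the gas phase.

What do the vibrations add? Zero-point energy is the vibrational energy that a molecule keeps even at absolute zero. With that term included, the step has a barrier of 10.2 kcal/mol above the separated molecules, in electronic energy with zero-point energy at ωB97M-V/def2-TZVP//B3LYP-D3(BJ)/def2-SVP in the gas phase. Enthalpy is the next kind, and for it the calculation finds a barrier of 9.7 kcal/mol above the separated molecules, in enthalpy at ωB97M-V/def2-TZVP//B3LYP-D3(BJ)/def2-SVP in the gas phase.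

What does free energy make of the same saddle point? In its plain form the step has a barrier of 22.7 kcal/mol above the separated molecules, in free energy (harmonic, 1 atm) at ωB97M-V/def2-TZVP//B3LYP-D3(BJ)/def2-SVP in the gas phase. Low modes are the next term to treat, and with them the climb comes out as a barrier of 23.7 kcal/mol above the separated molecules, in free energy (low modes after Grimme, 1 atm) at ωB97M-V/def2-TZVP//B3LYP-D3(BJ)/def2-SVP in the gas phase. The standard state is the remaining change. The harmonic treatment then gives a barrier of 20.8 kcal/mol above the separated molecules, in free energy (harmonic, 1 M) at ωB97M-V/def2-TZVP//B3LYP-D3(BJ)/def2-SVP in the gas phase. The treatment of low modes gives a barrier of 21.9 kcal/mol above the separated molecules, in free energy (low modes after Grimme, 1 M) at ωB97M-V/def2-TZVP//B3LYP-D3(BJ)/def2-SVP in the gas phase.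

From where is the barrier counted? All of these start from the separated molecules. The minimum at the reactant end of the path is the complex of the two partners, a starting point of its own. From this minimum the step has a barrier of 10.8 kcal/mol above the complex of the two partners, in electronic energy at ωB97M-V/def2-TZVP//B3LYP-D3(BJ)/def2-SVP in the gas phase. In free energy the same saddle point shows a barrier of 13.5 kcal/mol above the complex of the two partners, in free energy (low modes after Grimme, 1 M) at ωB97M-V/def2-TZVP//B3LYP-D3(BJ)/def2-SVP in the gas phase.

How far apart do the two zeros lie? Counted from the complex of the two partners the barrier in electronic energy at B3LYP-D3(BJ)/def2-SVP in the gas phase is 4.3 kcal/mol higher than counted from the separated molecules. Keep basis-set superposition in mind: with a double-zeta basis, partners that sit close use each other's basis functions, so the complex and the saddle point both come out a few kcal/mol too low relative to the separated molecules.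

Where does the step lead? It ends in the ring `COC[C@@H]1CC(Br)=CCS1`. The step has a -40.8 kcal/mol reaction energy between the minima at the two ends of the path, in electronic energy at ωB97M-V/def2-TZVP//B3LYP-D3(BJ)/def2-SVP in the gas phase. The path shows a -37.3 kcal/mol reaction energy between the minima at the two ends of the path, in electronic energy at B3LYP-D3(BJ)/def2-SVP in the gas phase.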